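`C[C:8]#[N+:4][CH2-:2].C/[CH:3]=[CH:7]/C1CCC1>>C[C:8]1=[N:4][CH2:2][C@@H:3](C)[C@@H:7]1C1CCC1`

`C[C:8]#[N+:4][CH2-:2].C/[CH:3]=[CH:7]/CC#N>>C[C:8]1=[N:4][CH2:2][C@@H:3](C)[C@@H:7]1CC#N`

Each of the two reactions drawn here, read from left to right, is a 1,3-dipolar cycloaddition of a nitrile ylide to an alkene.

The cyclobutyl member and the cyanomethyl member share the same nitrile ylide: C8 carries a methyl group and is triple-bonded to N4, which bears the formal positive charge, and N4 is bonded to the methylene carbon C2, which bears the formal negative charge. The alkene in each member is drawn trans, with a methyl group on C3 and the varied group on C7. Two bonds form in both members: C8-C7 joins one end of the ylide to the alkene, and C2-C3 joins its other end. No bond breaks as drawn. C7-C3 drops to a single bond, and the carbon-nitrogen triple bond of the ylide becomes a double bond, so the formal charges vanish. The one group that differs sits on C7, an atom of the new bond C8-C7. In the cyclobutyl member it is a four-membered carbocycle attached through one ring carbon; in the cyanomethyl member it is a methylene carbon bearing a cyano group. Each product is a five-membered cyclic imine. Its ring holds C8, N4, C2, C3 and C7, with methyl groups on C8 and C3, the varied group on C7, and stereocentres at C3 and C7.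

The barriers are given at B3LYP-D3(BJ)/def2-SVP, in the gas phase, all of them; either member's barrier starts from the separated molecules; each structure is optimised at B3LYP-D3(BJ)/def2-SVP, and the harmonic frequencies are computed on it at the same level; gaps of 1.0 kcal/mol or less are left uncalled; a free energy here means 298.15 K and an ideal gas at 1 atm for every molecule; at the saddle point the two molecules move as one: of two molecules' translation and rotation only one molecule's is left, and the free energy counts that loss where the electronic energy does not. In electronic energy the calculation gives 5.5 kcal/mol for the cyclobutyl member and 3.0 kcal/mol for the cyanomethyl member; between the two lies a gap of 2.5 kcal/mol, the cyanomethyl member being the lower. In free energy one finds a barrier of 18.7 kcal/mol for the cyclobutyl member and of 16.1 kcal/mol for the cyanomethyl member: the cyanomethyl member has the lower barrier, by 2.6 kcal/mol. With the change of the kind of energy the cyclobutyl member's barrier moves by +13.2 kcal/mol and the cyanomethyl member's by +13.1 kcal/mol: the gap (the cyanomethyl member's barrier less the cyclobutyl member's) goes from -2.5 kcal/mol to -2.6 kcal/mol and so moves by 0.1 kcal/mol. Over 128 counted pairs, made of 130 reactions of this class, the same change of the kind of energy moves a barrier by 13.2 kcal/mol in the median and a pair's gap by 0.3 kcal/mol, sizes without sign; eight of ten gaps move by 0.7 kcal/mol or less; of the 94 pairs with a called gap in electronic energy the order is the same in free energy for 92, the other way round for none and too close to call for 2; this pair is among those counted. Turning to a further pair of the class, the gap in electronic energy stands for the gap in free energy, give or take 0.7 kcal/mol in eight cases of ten; a single barrier is another matter: its median move, 13.2 kcal/mol, is at least twice the gap's, 0.3 kcal/mol; these numbers are on the change of the kind of energy alone, not on how true the harmonic treatment is. This pair's gap moves by 0.1 kcal/mol, within the allowance of 0.7 kcal/mol; and the order stands: the lower barrier is the cyanomethyl member's in electronic energy and in free energy.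

How often such an estimate holds was counted on some computed cases of the class; for further cases it may hold less often.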